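`O=[c:8]1[o:3][n:1][c:4](-[c:6]2ccc(-c3c(F)c(F)c(F)c(F)c3F)nc2)[o:2]1`

Notes to self on this dioxazolone. Going round the five-membered ring: C8, O3, N1, C4, O2. C8 carries the carbonyl oxygen outside the ring and is bonded to both ring oxygens. N1 is bonded to O3 and C4. C4 carries O2 and also the pyridine ring, attached through C6. A pentafluorophenyl group sits on that pyridine ring, next to the ring nitrogen.

The step as drawn: `O=[c:8]1[o:3][n:1][c:4](-[c:6]2ccc(-c3c(F)c(F)c(F)c(F)c3F)nc2)[o:2]1>>O=[C:8]=[O:3].Fc1c(F)c(F)c(-c2cc[c:6]([N:1]=[C:4]=[O:2])cn2)c(F)c1F`.

The step drawn here, read from left to right, is a loss of carbon dioxide from a dioxazolone to an isocyanate (the Lossen type).

Reading across the arrow: C6-N1 forms, while C6-C4, N1-O3 and C8-O2 break. On the right stand carbon dioxide, built from C8, O3 and the carbonyl oxygen, and the isocyanate, in which N1 sits on C6 and C4 carries O2.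

The forecaster reasoned that N1-O3 was the weakest link of the ring. It judged that breaking this bond would set the energetics. It assumed that the pyridine ring and its pentafluorophenyl group would withdraw electrons and make a poorer migrating group, which would raise the barrier. The forecaster expected the ring to open while C6-C4 stayed intact. The forecaster reasoned that the shift of the pyridine ring to N1 would become favorable only once N1 had lost O3 and become electron deficient. So it expected C8-O2 to change earlier than C6-C4. The transition state should be central, with N1-O3 largely broken and the shift of the ring just beginning. The forecaster pictured a path in two stages, with extrusion of carbon dioxide and then migration.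

Now the path, starting from the reactant end. The charges are IAO charges and the bond orders are of Wiberg's kind, in the IAO basis. Energies are given in electronic energy at B3LYP-D3(BJ)/def2-SVP in the gas phase, unless something else is named, and a barrier is counted from the minimum at the reactant end of the path.

Where on the path does the saddle point lie? The transition state comes at 38% of the stretch of the path in which the bonds change. The blind forecast that the transition state would be central holds: the four forming and breaking bonds have made 45% of their change in bond order at the transition state, on average: by that measure (under 40% early, over 60% late) it is central; where it lies on the way, in per cent of the stretch, is another measure.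

How high is the saddle point? The calculation arrives at a barrier of 45.0 kcal/mol in electronic energy above the minimum at the reactant end of the path at ωB97M-V/def2-TZVP//B3LYP-D3(BJ)/def2-SVP in the gas phase. The path's own figure is a barrier of 42.3 kcal/mol in electronic energy above the minimum at the reactant end of the path at B3LYP-D3(BJ)/def2-SVP in the gas phase. The blind forecast of 33.0 kcal/mol for the barrier in electronic energy above the minimum at the reactant end of the path at B3LYP-D3(BJ)/def2-SVP in the gas phase lies 9.3 kcal/mol under the calculated value.

Do the bonds change together or one after the other? Along the path C8-O2 changes before C6-N1, and along the path N1-O3 changes before C6-C4. C8-O2 reaches half of its change at 18% of the stretch of the path in which the bonds change, and N1-O3 reaches half of its change at 31% of that stretch. C6-N1 reaches half of its change at 63% of that stretch, and C6-C4 reaches half of its change at 63% of that stretch. The blind forecast that C8-O2 would change before C6-C4 along the path holds: along the path C8-O2 changes before C6-C4. Concerning the shape of the path, the forecast that the path would run in two stages does not hold: the path has a single stage.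

With N1 and C6 in view, at 50% of the stretch of the path in which the bonds change the electronic energy at B3LYP-D3(BJ)/def2-SVP in the gas phase is 38.5 kcal/mol above the minimum at the reactant end of the path, with C6-N1 at 2.01 Å (bond order 0.33), C6-C4 at 1.57 Å (0.73), N1-O3 at 2.12 Å (0.14), C8-O2 at 2.34 Å (0.08). The same atoms once more: at 98% of that stretch the energy is -15.4 kcal/mol, with C6-N1 at 1.44 Å (bond order 0.94), C6-C4 at 2.02 Å (0.09), N1-O3 at 2.71 Å (0.00), C8-O2 at 2.59 Å (0.01).

Careful here: the point at 98% of that stretch is not the path's end: its energy stands 30.1 kcal/mol above the minimum at the product end of the path. The calculation finds a reaction energy of -45.5 kcal/mol in electronic energy between the minima at the two ends of the path at B3LYP-D3(BJ)/def2-SVP in the gas phase.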